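Let us put the step on the board and read it as somebody would who has only the drawing: `[O-:5][c:4]1c(c(c(c(C)n1)CC)Cc1nccn1C)N(C)C.c1(ccc([CH2:6][Br:3])cc1)F>>[c:4]1([O:5][CH2:6]c2ccc(F)cc2)nc(c(CC)c(c1N(C)C)Cc1n(C)ccn1)C.[Br-:3]`.

The forecaster pictured O5 reaching C6 from the side opposite Br3, in one step. It judged the oxygen only moderately reactive for a bare anion, because its charge would be shared with the ring nitrogen and the ring carbons. The forecaster reasoned that the dimethylamino, ethyl and methyl groups would raise its basicity slightly. On the other partner, a benzylic carbon should be a favourable centre, because the ring pi system should stabilise the planar carbon at the transition state. Bromide should also be a good leaving group. The forecaster inferred one figure for the barrier from these points. It expected C6-Br3 to be stretched at the saddle point and O5-C6 to be long compared with the product. It guessed one distance for each of these bonds.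

The change drawn is a substitution of halide by an aryloxide.

Now we read the drawing for ourselves. O5 bears the formal negative charge and is bonded to C4, which is bonded to the ring nitrogen. C6 is a methylene carbon bonded to Br3 and to the ring that bears the fluorine. As drawn, O5-C6 forms and C6-Br3 breaks.

We turn to the calculation.

The source of the coordinates and energies is OrbMol v2 (a neural network potential).

For all that comes next, barriers start from the complex of the two partners, in gas-phase electronic energy, unless said otherwise.

How high is the climb? The computation finds a barrier of 11.0 kcal/mol. The blind guess of 11.0 kcal/mol for the barrier proved right to the printed digit. The path began from one starting conformer.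

How do the three reacting atoms stand to one another at the transition state? The optimised structure has O5-C6-Br3 at 168° in the transition structure.

Before we speak of bonds and charges, Wiberg bond orders and charges are from GFN2-xTB.

Where has the charge gone? The substrate has given up charge at the transition state, and the fluorobenzyl bromide has taken up charge at the saddle point.

How far have the bonds changed? We write an O5-C6 bond order of 0.29 at the saddle point on the board, and beside it a C6-Br3 bond order of 0.48. For the link between O5 and the ring, we add a C4-O5 bond order of 1.34.

Now the distances, with the bond to bromine as our next question. On the board goes C6-Br3 measuring 1.99 Å at the reactant end, then C6-Br3 measuring 2.44 Å in the transition state. The forecast of 2.35 Å for C6-Br3 came out 0.09 Å too short.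

That leaves the bond to oxygen. We write down O5-C6 measuring 1.44 Å at the product end of the path, then O5-C6 measuring 2.08 Å at the saddle. The guess of 2.05 Å for O5-C6 was 0.03 Å too short. The potential was trained to match ωB97M-V/def2-TZVPD.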